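What can be said with no calculation at all? Only what the drawing holds, and here it is: `[BH3-:4][NH3+:6].Fc1cccc([CH:2]=[O:7])c1>>[BH2:4][NH2:6].Fc1cccc([CH2:2][OH:7])c1`.

On the left stands `[BH3-:4][NH3+:6]`. Its boron B4 carries three hydrogens, among them H4. Its nitrogen N6 carries three as well, among them H6. B4 and N6 are bonded to each other, and the formal charges are negative on B4 and positive on N6. Beside it stands `[O:7]=[CH:2]c1cccc(F)c1`: C2 is a carbonyl carbon, double-bonded to O7, and it bears one hydrogen and a six-membered ring with a fluorine on it. O7 carries no hydrogen. On the right of the arrow, the former H4 stands on C2 and the former H6 on O7, B4 and N6 each keep two hydrogens, and the formal charges are gone. The ring and its fluorine stay as they were.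

The step drawn here, read from left to right, is a transfer of two hydrogens from an amine borane to a carbonyl group.

Reading the labels across the arrow gives the list of changes: H4-C2 and H6-O7 form, B4-H4 and H6-N6 break, and C2-O7 drops to a single bond. The drawing goes no further. A list of bonds carries no energy and no position on a path, and a careful reader has to ask for both. Where on the path does the transition state lie? In how many stages do the bonds change? How high is the barrier? What is the reaction energy?

Any figure needs its terms stated beforehand.

Energies are given in electronic energy at B3LYP-D3(BJ)/def2-SVP in the gas phase, unless something else is named, and a barrier is counted from the complex of the two partners.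

The bond orders are of Wiberg's kind, in the IAO basis and the charges are IAO charges.

The path can now be followed from the reactant end. The atoms to watch are the two hydrogens: where does H6 stand between N6 and O7, and where does H4 stand between B4 and C2? 24% into the stretch of the path in which the bonds change, the electronic energy at B3LYP-D3(BJ)/def2-SVP in the gas phase stands at 10.2 kcal/mol above the complex of the two partners; H6-O7 is 1.55 Å long (bond order 0.15), H4-C2 is 1.73 Å long (0.16), H6-N6 is 1.06 Å long (0.75), B4-H4 is 1.24 Å long (0.78).

Next, look at the saddle point. Where does it lie? The transition state lies at 43% of the stretch of the path in which the bonds change. Judged by how far the bond changes have come, the transition state is early.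

How high is that saddle point? The calculation finds a 13.4 kcal/mol barrier in electronic energy above the complex of the two partners at B3LYP-D3(BJ)/def2-SVP in the gas phase. Beside that figure stands a 16.1 kcal/mol barrier in electronic energy above the complex of the two partners at ωB97M-V/def2-TZVP//B3LYP-D3(BJ)/def2-SVP in the gas phase.

A height says what the step costs; the course of the bonds is a separate matter. In how many stages do they change? Along the path the bonds change in one stage.

Take the two bonds that break: how do they stand at the saddle point? At the transition state, H6-N6 is less advanced than B4-H4. And how do the two bonds at H6 stand there? H6-O7 and H6-N6 are about equally far along at the transition state.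

One place remains to inspect, near the close of the stretch: which atoms hold H6 and H4 there, and what is left of their links to N6 and B4? 99% into the stretch of the path in which the bonds change, the electronic energy at B3LYP-D3(BJ)/def2-SVP in the gas phase stands at 7.9 kcal/mol below the complex of the two partners; H6-O7 is 0.97 Å long (bond order 0.79), H4-C2 is 1.11 Å long (0.88), H6-N6 is 1.86 Å long (0.08), B4-H4 is 2.02 Å long (0.05). The point at 99% of that stretch is not the path's end: its energy stands 4.4 kcal/mol above the minimum at the product end of the path. The step has a reaction energy in electronic energy between the minima at the two ends of the path at B3LYP-D3(BJ)/def2-SVP in the gas phase that comes to -12.3 kcal/mol.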